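`O=[c:1]1[o:9][c:8](-c2ccc(-c3cccnc3)o2)[n:3][s:4]1`

What sits on the ring? C1 carries a carbonyl oxygen and is bonded to O9 and S4. S4 is bonded to N3. C8 stands between N3 and O9. C8 also carries a furan ring, and that furan carries a pyridine ring. The oxathiazolone ring has five atoms.

Here is the step as drawn: `O=[c:1]1[o:9][c:8](-c2ccc(-c3cccnc3)o2)[n:3][s:4]1>>O=[C:1]=[O:9].c1cncc(-c2ccc([C:8]#[N+:3][S-:4])o2)c1`.

As drawn, from left to right, this step is a loss of carbon dioxide from a 1,3,4-oxathiazol-2-one to a nitrile sulfide.

Two bonds break: C8-O9 and S4-C1. C1-O9 rises to a double bond, and C1 and O9 leave as carbon dioxide. C8-N3 is a triple bond in the nitrile sulfide.

From these structures one would expect the two breaking bonds to differ. The forecaster judged S4-C1 to be long and weak. It reasoned that C8-O9 would be shorter and stiffer. The forecaster expected S4-C1 to stretch first and lead the motion. C8-O9 would lengthen sharply only with growing nitrile character at C8 and N3. The forecaster pictured a single saddle with both bonds partly broken. It concluded that the path should run in one stage. It judged that the transition state would lie midway between reactant and products. Conjugation with the pyridyl-furan substituent should lower the barrier somewhat. The nitrile sulfide would still be a high-energy fragment. From that the forecaster guessed a height for the barrier.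

Now I follow the path. Energies are given in electronic energy at B3LYP-D3(BJ)/def2-SVP in the gas phase, unless something else is named, and a barrier is counted from the minimum at the reactant end of the path. The charges are IAO charges and the bond orders are of Wiberg's kind, in the IAO basis.

I put my finger on C8-O9 and S4-C1. 23% into the stretch of the path in which the bonds change, the electronic energy at B3LYP-D3(BJ)/def2-SVP in the gas phase stands at 23.4 kcal/mol above the minimum at the reactant end of the path; C8-O9 is 1.71 Å long (bond order 0.70), S4-C1 is 2.01 Å long (0.80).

Where does the transition state lie? The transition state comes at 50% of the stretch of the path in which the bonds change. For the position of the saddle, the blind forecast that the transition state would be central does not hold: judged by how far the bond changes have come at the transition state, 62% on average (under 40% early, over 60% late), the transition state is late; the per cent of the stretch says where it lies on the way, which is another measure.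

How high is that saddle? The calculation gives a barrier in electronic energy above the minimum at the reactant end of the path at ωB97M-V/def2-TZVP//B3LYP-D3(BJ)/def2-SVP in the gas phase that comes to 43.7 kcal/mol. Beside it stands a barrier in electronic energy above the minimum at the reactant end of the path at B3LYP-D3(BJ)/def2-SVP in the gas phase that comes to 35.3 kcal/mol. The blind forecast of 33.0 kcal/mol for the barrier in electronic energy above the minimum at the reactant end of the path at B3LYP-D3(BJ)/def2-SVP in the gas phase lies 2.3 kcal/mol under the calculated value.

Do C8-O9 and S4-C1 change together or one after the other? C8-O9 is half changed at 35% of the stretch of the path in which the bonds change, and S4-C1 is half changed at 49% of that stretch. At the transition state, C8-O9 is further along than S4-C1. The blind forecast that S4-C1 would change before C8-O9 along the path has the numbers leaning against it: they put C8-O9 ahead, though not by enough on every measure for a firm call.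

The forecast that the path would run in one stage holds: the path runs in one stage.

I take one more look at C8-O9 and S4-C1. 99% into the stretch of the path in which the bonds change, the electronic energy at B3LYP-D3(BJ)/def2-SVP in the gas phase stands at 19.9 kcal/mol above the minimum at the reactant end of the path; C8-O9 is 2.46 Å long (bond order 0.02), S4-C1 is 2.71 Å long (0.10).

At 99% of that stretch the path is not yet at its end: the energy there lies 12.2 kcal/mol above the minimum at the product end of the path. The calculation finds a reaction energy in electronic energy between the minima at the two ends of the path at B3LYP-D3(BJ)/def2-SVP in the gas phase that comes to 7.7 kcal/mol. With the geometries unchanged, a better level, ωB97M-V/def2-TZVP, gives this step a reaction energy of +18.0 kcal/mol.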